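I start with what is drawn. The diazo partner is `COC(=O)[CH:3]=[N+:9]=[N-:8]`. C3 carries the ester group and one hydrogen. N9 is the central nitrogen with the formal plus charge, and N8 is the terminal one with the formal minus charge. The alkyne is `c1coc([C:5]#[CH:6])n1`. C5 carries the oxazole ring, attached through the ring carbon between its nitrogen and oxygen. C6 carries only a hydrogen.

The new five-membered ring must take in C3, N9, N8 and both alkyne carbons. Two bonds form either way, and there are two ways to pair the ends. One orientation is `COC(=O)[CH:3]=[N+:9]=[N-:8].c1coc([C:5]#[CH:6])n1>>COC(=O)[C@H:3]1[N:9]=[N:8][CH:6]=[C:5]1c1ncco1`. Here C3-C5 forms and N8-C6 forms. I call this the substituted carbon at carbon path: C5, the carbon with the oxazole ring, ends up bonded to C3. The other orientation is `COC(=O)[CH:3]=[N+:9]=[N-:8].c1coc([C:5]#[CH:6])n1>>COC(=O)[C@H:3]1[N:9]=[N:8][C:5](c2ncco2)=[CH:6]1`. Here C3-C6 forms and N8-C5 forms. This is the substituted carbon at nitrogen path: C5 ends up bonded to N8. In both, C3-N9 drops to a single bond and C5-C6 drops from a triple to a double bond.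

Which pairing would a forecaster pick from the structures alone? The forecaster reasoned that C3 would carry the largest share of the electron-rich orbital. It reasoned that N8 would behave as the acceptor end. It argued that the oxazole ring would pull the accepting orbital of the triple bond toward C6. It judged that C6 would be the better electrophile. It thought that the other orientation would bring the ester group and the oxazole ring together at the forming carbon-carbon bond. The forecaster expected that the substituted carbon at nitrogen path would have the lower barrier.

The setting, unless another is named: electronic energy, ωB97M-V/def2-TZVP//B3LYP-D3(BJ)/def2-SVP, the gas phase; a barrier is measured from the separated molecules. The blind forecast that the substituted carbon at nitrogen path would have the lower barrier does not hold: the barrier in electronic energy above the separated molecules at ωB97M-V/def2-TZVP//B3LYP-D3(BJ)/def2-SVP in the gas phase on the substituted carbon at carbon path, 17.4 kcal/mol, and that on the substituted carbon at nitrogen path, 17.4 kcal/mol, are about the same. On the gap, the barrier in electronic energy above the separated molecules at ωB97M-V/def2-TZVP//B3LYP-D3(BJ)/def2-SVP in the gas phase of the substituted carbon at nitrogen path and that of the substituted carbon at carbon path lie 0.0 kcal/mol apart, which counts as about the same. The substituted carbon at nitrogen path and the substituted carbon at carbon path lie too close to name a winner.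

What do the two saddle points look like? On both paths the reacting atoms form a ring of five atoms, s-trans at the carbonyl group on C3. The bond orders are of Wiberg's kind, in the IAO basis, at B3LYP-D3(BJ)/def2-SVP. Next, the forming bonds. One structure shows lengths of 2.26 Å for C3-C5 and 2.19 Å for N8-C6 at the transition state of the substituted carbon at carbon path. Its rival shows lengths of 2.15 Å for C3-C6 and 2.37 Å for N8-C5 at the transition state of the substituted carbon at nitrogen path.

How far have these bonds come? The mean share of their change in bond order that the two forming bonds have made at the transition state of the substituted carbon at carbon path, 28%, and that at the transition state of the substituted carbon at nitrogen path, 28%, are about the same. Along the path, the transition state is early in both paths. How evenly do the two forming bonds go on each path? The synchronicity at the transition state of the substituted carbon at carbon path, 0.98, is larger than that at the transition state of the substituted carbon at nitrogen path, 0.78.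

Now I go to the end of each path. The products are `COC(=O)[C@H]1N=NC=C1c1ncco1` and `COC(=O)[C@@H]1C=C(c2ncco2)N=N1`. Each holds the five-membered ring with a nitrogen-nitrogen double bond and a carbon-carbon double bond. The reaction energy in electronic energy between the separate, relaxed molecules of the two sides at ωB97M-V/def2-TZVP//B3LYP-D3(BJ)/def2-SVP in the gas phase on the substituted carbon at carbon path, -52.8 kcal/mol, is lower than that on the substituted carbon at nitrogen path, -50.2 kcal/mol.

One question remains: what do the barriers look like at the level of the geometries? The barrier in electronic energy above the separated molecules at B3LYP-D3(BJ)/def2-SVP in the gas phase on the substituted carbon at carbon path, 13.4 kcal/mol, and that on the substituted carbon at nitrogen path, 13.9 kcal/mol, are about the same.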